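The starting molecule is `C=[C:8](C)[O:9][NH:2]C`. Its carbon C8 carries a methyl group and a terminal methylene group joined by a double bond, and it is tied through the oxygen O9 to the nitrogen N2, which bears a hydrogen and a methyl group of its own. The product is `C=[C:8](C)[N@@H+:2](C)[O-:9]`. There C8 sits on N2, the nitrogen has a formal positive charge, and O9 is bonded to nitrogen alone with a formal negative charge.

Which bonds must change to get from one drawing to the other? N2-C8 forms and C8-O9 breaks. The link between N2 and O9 is drawn single on both sides. C8 therefore moves from the oxygen to the neighbouring nitrogen, and at the transition state the reacting atoms N2, C8 and O9 form a ring of three atoms.

What is there to lean on before this saddle point has been looked at? A group of related rearrangements.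

The members of the class share this much: N2-C8 forms, and C8-O9 breaks, from one reactant molecule, in the RGD1 data set, computed anew at B3LYP-D3(BJ)/def2-SVP. Nothing else is shared by rule. The numbers of the class are counted over the 32 reactions of this class from the RGD1 data set that we have computed anew, each with a path of our own that joins its two ends.

How long are the two changing bonds at the saddle points of that group? The count over those reactions yields a median N2-C8 length of 1.66 Å at the transition states of the class and a median C8-O9 length of 1.76 Å. For the breaking bond the upper end of the spread is marked by a 90th-percentile C8-O9 length of 2.04 Å.

What do these lengths say for the present molecule? For the forming bond, the class card's estimate of 1.71 Å for N2-C8 at the transition state, made without this reaction, came out 0.13 Å too long. For the breaking bond, the class card's estimate of 1.80 Å for C8-O9 at the transition state, made without this reaction, came out 0.13 Å too long. The optimised saddle point itself has N2-C8 at 1.58 Å and C8-O9 at 1.67 Å at the transition state.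

How far has either bond come at that point? A convention is needed for this question: bond orders are Wiberg bond orders in the IAO basis, at B3LYP-D3(BJ)/def2-SVP. By that measure, N2-C8 is further along than C8-O9 at the transition state. As for the place of the saddle point along the path, this is a late transition state.

Now the energies, and a second convention comes with them: unless something else is named, an energy here is an electronic energy at ωB97M-V/def2-TZVP on geometries from B3LYP-D3(BJ)/def2-SVP in the gas phase, and a barrier is counted from the minimum at the reactant end of the path.

How high do the barriers of the group lie? The anchor is a median barrier of the class of 52.5 kcal/mol in electronic energy above the minimum at the reactant end of the path. Toward the bottom of the spread stands a 10th-percentile barrier of the class of 42.2 kcal/mol.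

What does this give for the present reaction, with its own barrier kept out of the count? Here the class card's estimate of 52.6 kcal/mol for the barrier in electronic energy above the minimum at the reactant end of the path at ωB97M-V/def2-TZVP//B3LYP-D3(BJ)/def2-SVP in the gas phase, made without this reaction, came out 0.1 kcal/mol too high.

How well does such an estimate do across the group? The test, repeated through the group, leaves a mean absolute error of 7.2 kcal/mol for the card's own estimate of the barrier in electronic energy (the median of the other members), each member left out in turn. In the same test, for 28% of the members the left-out estimate lies within two kcal/mol of the calculated barrier.

What does the calculation find for this molecule itself? The climb from `C=C(C)ONC` to the three-atom ring comes out as a 52.5 kcal/mol barrier in electronic energy above the minimum at the reactant end of the path at ωB97M-V/def2-TZVP//B3LYP-D3(BJ)/def2-SVP in the gas phase. And where does `C=C(C)[N@@H+](C)[O-]` lie relative to the start? The two ends of the path are separated by a reaction energy of 19.5 kcal/mol in electronic energy between the minima at the two ends of the path at ωB97M-V/def2-TZVP//B3LYP-D3(BJ)/def2-SVP in the gas phase.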